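`c1[cH:1][c:6]([c:5]([c:9](c1)OC)[C@H:8]1[CH2:7]O[C@]2(OCCN[C@H]2c2ccc(cc2)F)C1)-[n:4]1[n:12]nn[c:11]1C(F)(F)[F:10]`

A central benzene ring carries two ring substituents on neighbouring carbons: a tetrazole, joined through the bond N4-C6, and a tetrahydrofuran, joined through the bond C5-C8. The tetrahydrofuran shares a single carbon with a morpholine, and the morpholine bears a fluorophenyl group. A methoxy group sits on C9.

`c1[cH:1][c:6]([c:5]([c:9](c1)OC)[C@H:8]1[CH2:7]O[C@]2(OCCN[C@H]2c2ccc(cc2)F)C1)-[n:4]1[n:12]nn[c:11]1C(F)(F)[F:10]`

The neural network potential OrbMol v2 supplied the coordinates and energies. The moving part is the bond N4-C6, about which the tetrazole turns against the benzene ring. The step is the passage of two joined aromatic rings through one plane. Of the four atoms beside the axis, N12 is bare, C11 bears a trifluoromethyl group, C1 bears a hydrogen and C5 bears a branched alkyl carbon. A second flat form, C11 beside C5, was left out.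

The forecaster began with the neighbours of the axis, noting that the methoxy group on C9 buttressed the saturated ring on C5 and stopped it from leaning away. It took the two rings at the start to stand almost at right angles, which removed both the trifluoromethyl contact and the contact with the ring at C8, while the nitrogen's electrons, already committed to the tetrazole, offered little reward for flattening. A slight offset from the exact right angle seemed likely, as it allowed a weak contact between N12 or the fluorines and hydrogens such as H7 or H1. For the passage it paired small partners with large ones and judged this flat form the easier one, since the opposite passage pushed the trifluoromethyl group into the saturated ring. Even so, a fluorine pressing on H1 looked costly, and N12 against C8 and its hydrogen added repulsion and lost room for its lone pair. Rotation of the trifluoromethyl group, splaying of the bonds at C5, C6 and N4 and puckering of the rings promised partial relief, and on that balance the forecaster settled on a moderate barrier.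

The potential stands in for ωB97M-V in def2-TZVPD. At the start the angle between the two ring planes is about 75°, at the saddle point 2°, at the end about 75°. For the twist at the start the guess stood at 80°, about 5° too wide. At the saddle point C11 faces C1 and N12 faces C5. The torsion C11-N4-C6-C5 is 176° at the saddle. Where C11 passes C1, F10···H1 closes to 2.17 Å at the saddle point, and where N12 passes C5, N12···H7 closes to 2.31 Å at the saddle point. N4-C6 measures 1.45 Å in the transition state, against 1.44 Å at the start and 1.44 Å at the end. At the start the angle N4-C6-C5 is 121°, at the transition state 123°, at the end 121°. A turn about C5-C8 comes with the motion: at the saddle point the torsion angle C9-C5-C8-C7 comes to 120°.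

Counting starts at the first minimum, in gas-phase electronic energy. The computation finds a saddle point 15.1 kcal/mol above the start. A single initial conformer stands behind the barrier. For the barrier the forecast was 15.0 kcal/mol, 0.1 kcal/mol too low. Counted from the start, the final form is 2.0 kcal/mol higher, which leaves a return barrier of 13.1 kcal/mol.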